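The bonds that have to be made and broken, named by their atom labels, stand in the reaction as drawn: `CC(=O)c1ccc([C@H:5]2[CH:9]=[CH:6][CH2:4][S@@:3](=O)[O:8]2)cc1>>CC(=O)c1ccc(/[CH:5]=[CH:9]/[CH:6]=[CH2:4])cc1.O=[S:3]=[O:8]`. As drawn, from left to right, this step is a retro-hetero-Diels-Alder loss of sulfur dioxide from a sultine to a diene.

The reactant holds a six-membered ring of C5, C9, C6, C4, S3 and O8, with one sulfur and one oxygen among its members. C4 is a methylene group between C6 and S3. C9 and C6 are joined by a double bond, and each bears one hydrogen. C5 is joined to O8 and C9; it bears one hydrogen and a benzene ring, and that benzene ring carries an acetyl group para to C5. S3 stands between C4 and O8 and bears one further oxygen, doubly bonded and outside the ring. C5 and S3 are both drawn as stereocentres.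

C4-S3 breaks and C5-O8 breaks, and the ring opens at both places. No bond forms between atoms that are apart in the reactant. C6-C9 drops to a single bond. C4-C6 rises to a double bond, C9-C5 rises to a double bond, and O8-S3 rises to a double bond.

One new molecule is sulfur dioxide, in which S3 bears two doubly bonded oxygens, O8 being one of them. The other is an open chain with C4 as its methylene end, and the benzene ring on C5 stands trans to C6 across the new double bond at C5. At the saddle point the reacting atoms form a ring of six atoms, and its shape is endo.

The geometries come from B3LYP-D3(BJ)/def2-SVP; the barriers, electronic energies in the gas phase, count from the reactant at its lowest located minimum. From B3LYP/def2-SVP to B3LYP-D3(BJ)/def2-SVP this step's barrier goes from 16.5 kcal/mol to 16.6 kcal/mol: by +0.1 kcal/mol. Over 82 steps of the class, computed alike, that change has a median of -0.5 kcal/mol; its middle eight tenths run from -2.0 kcal/mol to +0.2 kcal/mol: this step lies inside that span. A small median move, -0.5 kcal/mol: what counts on a next step of this class computed alike is the allowance, 1.5 kcal/mol around the barrier at B3LYP/def2-SVP with the median added: it held in eight of ten or more of these steps. For this step the sum is 16.0 kcal/mol and the barrier at B3LYP-D3(BJ)/def2-SVP 16.6 kcal/mol: 0.6 kcal/mol apart, within the allowance; with nothing added the two barriers lie 0.1 kcal/mol apart; this step is one of the 82 steps counted.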